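Student: Which atoms join when this azimine and this alkyne react, and what does each of them carry?

Tutor: The groups on and next to the reacting atoms can be read straight off the drawing: `C/[N:3]=[N+:2](\C)[N-:4]c1ccccc1F.C[C:5]#[CH:7]>>C[N:3]1[N:2](C)[N:4](c2ccccc2F)[CH:7]=[C:5]1C`. As drawn, from left to right, this step is a 1,3-dipolar cycloaddition of an azimine to an alkyne.

Take the azimine `C/[N:3]=[N+:2](\C)[N-:4]c1ccccc1F` along its chain of three nitrogens. N3 carries a methyl group and is drawn with a double bond to N2. N2, the central nitrogen, carries a second methyl group and a formal positive charge. N4 carries a formal negative charge and an ortho-fluorophenyl group, bonded through the ring carbon next to the carbon that bears the fluorine.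

The alkyne `[CH:7]#[C:5]C` has its triple bond between C5 and C7. C5 carries a methyl group. C7 is the terminal carbon and carries one hydrogen.

Now the bonds. Two bonds form: N3-C5 joins the methyl-bearing end nitrogen to the methyl-bearing alkyne carbon, and N4-C7 joins the aryl-bearing nitrogen to the carbon with the hydrogen. N3-N2 drops to a single bond, and C5-C7 drops to a double bond. N2-N4 is drawn as a single bond on both sides of the arrow.

The product `C[C:5]1=[CH:7][N:4](c2ccccc2F)[N:2](C)[N:3]1C` holds a new ring of five atoms: three nitrogens in a row, N3, N2 and N4, and the two carbons C7 and C5, which share a double bond. The formal charges on N2 and N4 are gone, and each ring atom still bears its methyl group, aryl group or hydrogen.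

B3LYP-D3(BJ)/def2-SVP, gas phase, for energies, geometries and harmonic frequencies alike; in this class two molecules meet at the saddle point, and both barriers count from the separated molecules. Added here is the change in zero-point energy, the energy that a molecule's vibrations keep even at absolute zero. 13.1 kcal/mol in electronic energy, 14.2 kcal/mol with zero-point energy: a correction of +1.1 kcal/mol. In the 338 reactions counted for this class the median correction is +1.0 kcal/mol, four in five from +0.7 kcal/mol to +1.3 kcal/mol. A margin of 0.3 kcal/mol around the electronic barrier plus 1.0 kcal/mol took in at least four in five of these reactions: keep it for a further reaction. Here: 14.1 kcal/mol by the sum, 14.2 kcal/mol by the calculation: 0.1 kcal/mol apart, inside the margin.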